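Trust nothing yet; read what is drawn: `C/C(c1ccccn1)=[C:2]1/[CH2:8][C:9](=O)[O:4]1>>CC(c1ccccn1)=[C:2]=[CH2:8].O=[C:9]=[O:4]`. The ring holds four atoms: C2, C8, C9 and O4. C8 is a methylene carbon between C2 and C9. C9 carries a carbonyl oxygen and is bonded to the ring oxygen O4. O4 closes the ring onto C2. C2 also carries an exocyclic double bond to a carbon that bears a methyl group and a pyridyl ring.

The step drawn here, read from left to right, is a loss of carbon dioxide from a 4-alkylidene beta-lactone to an allene.

C8-C9 breaks and O4-C2 breaks. C9 leaves with O4 as carbon dioxide, and C9-O4 rises to a double bond. C8-C2 rises to a double bond. C2 is the central carbon of the allene.

From these structures the forecaster reasoned that the two breaking bonds would differ. The forecaster argued that stretching O4-C2 would place negative charge on the fragment of C9 and O4. It reasoned that C2 would be helped by the adjacent double bond and the pyridyl ring beyond it (probably a mistake, as C2 would be like a vinyl cation, with its empty orbital at right angles to the alkene's pi system). Breaking C8-C9 first would put negative charge on the methylene carbon C8 with little help. The forecaster concluded that O4-C2 should lengthen ahead of C8-C9 in one motion. No intermediate should appear, and the path should run in one stage. The forecaster reasoned that a downhill reaction and a small ring should put the transition state roughly midway. The forecaster judged the barrier from two things: that both bonds would have to break at one saddle point and that the pyridyl-substituted alkene would lend conjugative help (the latter again probably a mistake, as both breaking bonds lie at right angles to the alkene's pi system).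

Numbers now, but on stated terms. Barriers are counted from the minimum at the reactant end of the path; unless something else is named they are given in electronic energy, in the gas phase, at B3LYP-D3(BJ)/def2-SVP. Bond orders are Wiberg bond orders in the IAO basis.

Take C8-C9 and O4-C2: how far have they stretched? At 49% of the stretch of the path in which the bonds change the electronic energy at B3LYP-D3(BJ)/def2-SVP in the gas phase is 45.0 kcal/mol above the minimum at the reactant end of the path, with C8-C9 at 1.71 Å (bond order 0.69), O4-C2 at 2.09 Å (0.36).

Where on the stretch does the transition state lie? The transition state lies at 58% of the stretch of the path in which the bonds change.

How does that position read by bond order? The blind forecast that the transition state would be central does not hold: the two breaking bonds have made 61% of their change in bond order at the transition state, on average: by that measure (under 40% early, over 60% late) it is late; where it lies on the way, in per cent of the stretch, is another measure.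

How high is the climb to it? The calculation finds a barrier in electronic energy above the minimum at the reactant end of the path at ωB97M-V/def2-TZVP//B3LYP-D3(BJ)/def2-SVP in the gas phase that comes to 50.8 kcal/mol. Beside it stands a barrier in electronic energy above the minimum at the reactant end of the path at B3LYP-D3(BJ)/def2-SVP in the gas phase that comes to 47.2 kcal/mol. The blind forecast of 38.0 kcal/mol for the barrier in electronic energy above the minimum at the reactant end of the path at B3LYP-D3(BJ)/def2-SVP in the gas phase was 9.2 kcal/mol too low.

Do the two bonds move together, or does one run ahead? The blind forecast that O4-C2 would change before C8-C9 along the path holds: along the path C8-C9 lags behind O4-C2. O4-C2 reaches half of its change at 42% of the stretch of the path in which the bonds change, and C8-C9 reaches half of its change at 62% of that stretch.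

What is left of C8-C9 and O4-C2 further on? At 95% of the stretch of the path in which the bonds change the electronic energy at B3LYP-D3(BJ)/def2-SVP in the gas phase is 25.2 kcal/mol above the minimum at the reactant end of the path, with C8-C9 at 2.19 Å (bond order 0.11), O4-C2 at 2.37 Å (0.02).

At 95% of that stretch the path is not yet at its end: the energy there lies 28.7 kcal/mol above the minimum at the product end of the path. The calculation gives a -3.5 kcal/mol reaction energy in electronic energy between the minima at the two ends of the path at B3LYP-D3(BJ)/def2-SVP in the gas phase.

How many stages does the path have? The blind forecast that the path would run in one stage holds: the path runs in one stage.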